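Let us put the step on the board: `[CH2:8]=[CH:9][CH2:7][O:5]/[C:2](c1c2c(cccc2)n(c1)C(=O)OC(C)(C)C)=[CH:3]/C(=O)OCC>>CC(C)(C)OC(n1c2ccccc2c([C:2](=[O:5])[C@H:3](C(=O)OCC)[CH2:8][CH:9]=[CH2:7])c1)=O`. Read left to right, the step is the Claisen rearrangement of an allyl enol ether.

The forecaster pictured at once a single concerted shift. It reasoned that breaking should outrun forming. It pictured a dissociative transition state with an allyl fragment paired with an oxygen-stabilised enolate-like fragment.

The forecaster expected the indolyl group on C2 to lower the barrier. It reasoned that the carbamate on the indole nitrogen should make the ring a weaker donor, and it judged that the gain should be moderate. The ester group on C3 was thought to stabilise the reactant through conjugation with the vinyl ether. The forecaster reasoned that this should offset some of the benefit. The forecaster expected the ester to stabilise the enolate-like character of the unit of C3, C2 and O5 as well. The forecaster concluded that this barrier should lie below that of the unsubstituted parent.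

The forecaster expected C7-O5 to be stretched somewhat past the parent's value because the oxygen-bearing fragment should be stabilised. It reasoned that the exothermic formation of a beta-keto ester should keep C8-C3 long at the saddle point.

Let us read the drawing once more for ourselves. C8-C3 forms and C7-O5 breaks. C2-C3 turns into a single bond and O5-C2 turns into a double bond. C9-C7 rises to a double bond and C8-C9 turns into a single bond.

Now for the calculation. The neural network potential OrbMol v2 produced the structures and energies. Counting starts at the reactant-side minimum, in gas-phase electronic energy, except where stated.

How high is the saddle point? We arrive at a barrier that comes to 28.8 kcal/mol. The blind forecast of 27.0 kcal/mol for the barrier ended up 1.8 kcal/mol too low. Across the whole step we write down a reaction energy that comes to -21.5 kcal/mol from start to end of the path. The path started from one initial conformer.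

Next we ask how far each bond has changed. Bond orders are of Wiberg's kind, taken from GFN2-xTB. For the bond that forms and the bond that breaks we note a bond order of 0.32 for C8-C3 in the transition state and a bond order of 0.44 for C7-O5. The enol side gives a bond order of 1.36 for C2-C3 and a bond order of 1.36 for O5-C2. The allyl side gives a bond order of 1.38 for C9-C7 and a bond order of 1.54 for C8-C9.

Now the lengths, and we take the carbon-oxygen bond to begin with. On the board we write C7-O5 at 1.44 Å at the start of the path and C7-O5 at 1.91 Å at the transition state. The guess of 2.00 Å for C7-O5 turned out 0.09 Å too long. For the new carbon-carbon bond the board carries a C8-C3 length of 1.53 Å at the end of the path and C8-C3 at 2.24 Å at the saddle. The guess of 2.35 Å for C8-C3 was 0.11 Å too long. The potential approximates ωB97M-V in def2-TZVPD. A fit to DFT on like steps lowered the energy of the saddle point by three tenths of a kcal/mol.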